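On seeing `CC=[C:4]=[C:9]([OH:8])[OH:2]` beside `[H]/[O+:2]=[C-:9]\[C:4](=C/C)[OH:8]`, the forecaster thought of a hydroxyl group that shifts from one allene carbon to its neighbour. As drawn, C9 carries two hydroxyl groups, O8 and O2, and is joined to C4. In the product O8 sits on C4, and C9 keeps O2 alone. O8-C4 forms and C9-O8 breaks, and the three atoms C4, C9 and O8 make up a ring at the transition state.

The forecaster reasoned that the product, a carbene, would lie high above the reactant. It reasoned that the return shift to the carbene carbon should be easy, so that the forward barrier would be the energy cost of the reaction plus a small increment. The forecaster argued that a step of this kind should have a late transition state, and it pictured the carbene character on C9 as largely developed there. It expected the oxygen to bridge both carbons unevenly, and it thought that O8 would stand closer to C4 than to C9. The breaking bond should then be well stretched and the forming bond partly made.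

What has to be known before anything else? Where the oxygen stands at the saddle point. For the forming bond the optimised structure has O8-C4 at 1.78 Å at the transition state, against O8-C4 at 1.38 Å at the product end of the path. The blind forecast of 1.72 Å for O8-C4 at the transition state came out 0.06 Å too short, which counts as a hit. And the bond that O8 leaves? It starts with C9-O8 at 1.37 Å at the reactant end of the path and the saddle point shows C9-O8 at 1.66 Å at the transition state. On this distance, the forecast of 1.95 Å for C9-O8 came out 0.29 Å too long. Set side by side, C9-O8 at the transition state, 1.66 Å, is shorter than O8-C4, 1.78 Å. The guess that O8 would stand closer to C4 than to C9 therefore does not hold.

Lengths alone do not tell how far a bond has changed, and a second measure is needed. For that measure, charges are IAO charges and bond orders are Wiberg bond orders in the IAO basis, at B3LYP-D3(BJ)/def2-SVP. By it, O8-C4 has covered 46% of the way to its product bond order at the transition state, and C9-O8 has covered 39% of the way to its product bond order. The two bonds that keep their partners also deserve a look: the calculation finds a C9-O2 bond order of 1.17 and a C9-C4 bond order of 1.39. Is the change spread over separate phases? Here along the path the bonds change in one stage, with a synchronicity of 0.92 at the transition state. The average is the number that places the saddle point on the path: on average the two forming and breaking bonds stand at 43% of their change in bond order at the transition state. Regarding that position, the blind forecast that the transition state would be late does not hold: this is a central transition state.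

Is this stationary point a true saddle point, and what moves in it? It has a single imaginary frequency of 681i cm-1, and of the stretching of the two forming and breaking bonds in the imaginary mode, O8-C4 makes up 72%.

What remains is the height. A convention has to be fixed for that: the level is ωB97M-V/def2-TZVP//B3LYP-D3(BJ)/def2-SVP in the gas phase and the energies are given in electronic energy, unless something else is named; a barrier is counted from the minimum at the reactant end of the path. How high does the product end lie? The two minima are separated by a reaction energy in electronic energy between the minima at the two ends of the path at ωB97M-V/def2-TZVP//B3LYP-D3(BJ)/def2-SVP in the gas phase that comes to 22.6 kcal/mol. Does the climb depend on the functional? With M06-2X the structures yield a barrier of 79.0 kcal/mol in electronic energy above the minimum at the reactant end of the path at M06-2X/def2-TZVP//B3LYP-D3(BJ)/def2-SVP in the gas phase. The climb itself comes out as a barrier of 75.9 kcal/mol in electronic energy above the minimum at the reactant end of the path at ωB97M-V/def2-TZVP//B3LYP-D3(BJ)/def2-SVP in the gas phase. The blind forecast of 48.0 kcal/mol for the barrier in electronic energy above the minimum at the reactant end of the path at ωB97M-V/def2-TZVP//B3LYP-D3(BJ)/def2-SVP in the gas phase came out 27.9 kcal/mol too low.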